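The bonds to be made and the bonds to be broken, between their labelled atoms, are read from the reaction as drawn: `N#CC[N:7]=[N+:9]=[N-:8].N#CC[CH:3]=[CH2:2]>>N#CC[N:7]1[N:9]=[N:8][C@@H:3](CC#N)[CH2:2]1`. As drawn, from left to right, this step is a 1,3-dipolar cycloaddition of an azide to an alkene. Two bonds form, N7-C2 and N8-C3. As drawn, nothing between the reacting atoms comes fully apart: N7-N9 drops to a single bond, and C2-C3 drops to a single bond. A double bond links N9 and N8 in the azide as drawn, and a double bond links them in the product as drawn.

The azide is a chain of three nitrogen atoms. N7 stands at one end of that chain and carries a cyanomethyl group, a methylene carbon bearing a cyano group. N9 is the middle atom and has the formal positive charge. N8 stands at the other end, has the formal negative charge and bears no further substituent. The alkene has its double bond between C2 and C3. C2 is a methylene end with two hydrogens, and C3 carries one hydrogen and a cyanomethyl group of its own. Each molecule therefore brings one cyano group, and neither cyano group has a bond on the list of changes.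

The product has a new five-membered ring, closed by the two new bonds and running N7, N9, N8, C3, C2. It has no formal charges as drawn. N7 now bears C2 beside its cyanomethyl group, N8 now bears C3, and C3 is a stereocentre.

B3LYP-D3(BJ)/def2-SVP, gas phase, for energies, geometries and harmonic frequencies alike; in this class two molecules meet at the saddle point, and both barriers count from the separated molecules. Zero-point energy is what a molecule's vibrations keep at absolute zero; a barrier takes in its change from starting point to saddle point. In electronic energy 10.6 kcal/mol, with zero-point energy 12.0 kcal/mol: this reaction's correction comes to +1.4 kcal/mol. 470 reactions of the class are counted: their median correction is +1.1 kcal/mol, and four of five run from +0.9 kcal/mol to +1.4 kcal/mol. Among these reactions a correction of +1.1 kcal/mol brought the electronic barrier to the one with zero-point energy, within a margin of 0.3 kcal/mol, in at least four cases in five. This reaction's own sum, 11.7 kcal/mol, misses the computed 12.0 kcal/mol by 0.3 kcal/mol: inside the margin.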